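Which bonds are made and broken in `C/[CH:8]=[CH:9]/[CH2:3][B-:1](F)(F)[N+:7](C(F)F)=[CH2:4]>>C[C@@H:8]([CH2:4][N:7](C(F)F)[B:1](F)F)[CH:9]=[CH2:3]`?

The bond to make is C8-C4, and the bond to break is C3-B1. As drawn, from left to right, this step is a transfer of the allyl group from boron to the imine carbon within the adduct of an allylborane with an imine, over a ring of six, giving an aminoborane.

Start with the reactant. B1 carries two fluorine atoms, the methylene carbon C3 and the nitrogen N7, and it bears the formal negative charge. N7 bears the formal positive charge; besides B1 it carries a difluoromethyl group and a double bond to C4, a methylene carbon. C3 is attached to C9, and C9 is joined by a trans double bond to C8, which carries a methyl group and one hydrogen. At the saddle point the reacting atoms B1, C3, C9, C8, C4 and N7 form a ring of six, and that ring is a boat. Along the step C9-C3 rises to a double bond, C8-C9 drops to a single bond, and N7-C4 drops to a single bond. In the product C8 is a stereocentre that bears C4 beside its methyl group and the new vinyl group, and B1 and N7 stand uncharged as drawn, with three neighbours on B1.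

Both barriers are electronic energies in the gas phase, counted from the reactant at its lowest located minimum, on geometries from B3LYP-D3(BJ)/def2-SVP. 4.6 kcal/mol at B3LYP-D3(BJ)/def2-SVP, 5.9 kcal/mol at B3LYP-D3(BJ)/def2-TZVP: this step's barrier moves by +1.3 kcal/mol between the two. Computed alike, 192 steps of its class show a median move of +1.4 kcal/mol; eight of ten of those steps lie between +1.0 kcal/mol and +1.9 kcal/mol: this step lies inside that span. Take what B3LYP-D3(BJ)/def2-SVP gives for the barrier of a next step computed alike, add the class's median, and the result estimates the B3LYP-D3(BJ)/def2-TZVP barrier within an allowance of 0.5 kcal/mol: it held in eight of ten or more of these steps. With no median added, this step's two barriers, 4.6 kcal/mol and 5.9 kcal/mol, are 1.3 kcal/mol apart; the median puts the sum at 6.0 kcal/mol, a distance of 0.1 kcal/mol: within the allowance. The 192 steps counted include this step.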